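At the reactant end of the path, before any bond has started to change, there are two molecules, still unjoined. One is the diazo compound `C[C:8](C)=[N+:4]=[N-:6]`, the other the nitrile `FC(F)(F)[C:1]#[N:3]`. The whole step, drawn from left to right, is `C[C:8](C)=[N+:4]=[N-:6].FC(F)(F)[C:1]#[N:3]>>C[C:8]1(C)[N:4]=[N:6][N:3]=[C:1]1C(F)(F)F`. As drawn, from left to right, this step is a 1,3-dipolar cycloaddition of a diazo compound to a nitrile.

Start with the diazo compound. Its carbon, C8, bears two methyl groups and no hydrogen, and it is joined by a double bond to N4. N4 carries the formal plus charge and is joined by a double bond to N6, which carries the formal minus charge and stands at the end of the chain. Now the nitrile. Its carbon, C1, bears a trifluoromethyl group and is joined by a triple bond to N3, which has no other neighbour. The three fluorine atoms stand on the carbon bonded to C1, and C1 itself has none. N4, N6 and N3 bear no group at all.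

Two new bonds have to be made, one at each end of the three-atom chain. The new bond C8-C1 forms between the two carbons. The new bond N6-N3 forms between two nitrogens. No bond in the drawing comes apart entirely. C8-N4 drops to a single bond. C1-N3 drops to a double bond. N4-N6 is drawn as a double bond at both ends of the step, and the formal charges on N4 and N6 are gone from the drawn product.

That product is `C[C:8]1(C)[N:4]=[N:6][N:3]=[C:1]1C(F)(F)F`. In it C8, N4, N6, N3 and C1 close a five-membered ring. C8 keeps both methyl groups and now has four single bonds, two of them to those methyl groups, one to N4 and one to C1. C1 keeps the trifluoromethyl group and stands in the ring between C8 and N3.

Between the two ends lies the saddle point, where the reacting atoms form a ring of five atoms. The calculation followed the path from that saddle point down to both ends. How far have C8-C1 and N6-N3 come at that point?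

Counted from the complex of the two partners, the energies are electronic, at B3LYP-D3(BJ)/def2-SVP in the gas phase; how far a bond has come is measured by the share made of its change in Wiberg bond order from end to end of the path. 9.6 kcal/mol up to the saddle point, -17.0 kcal/mol from end to end of the path. The saddle point in numbers: C8-C1 2.09 Å (bond order 0.38) and N6-N3 2.36 Å (bond order 0.23). 31%: so far, on the mean, the two forming bonds have come at the saddle point; over 53 steps of the class, computed alike, the median is 33%, and the middle eight tenths run from 28% to 37%: this step lies inside that span. Cut in two at their median reaction energy, -10.0 kcal/mol, these steps part so: the more downhill half has its saddle points at a median of 31%, the other half at 36%: in this class the bonds have come less far at the saddle points of the more downhill steps; this step is of the more downhill half. Three classes computed alike, in the order of their median reaction energies, each with that median and with the median of how far the bonds have come at its saddle points: a [4+2] cycloaddition of an alpha-oxoketene with an alkyne to a 4H-pyran-4-one, 244 steps: -58.4 kcal/mol, 24%; a Diels-Alder reaction of a 2-pyrone with an alkene, 34 steps: -13.6 kcal/mol, 40%; this step's class, 53 steps: -10.0 kcal/mol, 33%. Over the steps of this step's class the bond in C8-C1's place is the further along at the saddle point in 55 of every 100, the one in N6-N3's place in 0; in 45 the two are level or no call can be made; for this step no call can be made. On a next step of this step's class allow for 5 points to either side of the class's median: eight of ten or more of its steps lie within that; less far the more downhill that next step is. At the more reliable ωB97M-V/def2-TZVP the median reaction energy for the Diels-Alder reaction of a 2-pyrone with an alkene would be about -21 kcal/mol in place of -13.6 kcal/mol.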